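Start with what the drawing puts at the reacting atoms: `C/[N+:9]([CH2-:3])=[CH:2]\c1ccc(F)cc1.Br[C:6]#[CH:4]>>C[N:9]1[CH2:3][C:6](Br)=[CH:4][C@@H:2]1c1ccc(F)cc1`. The step drawn here, read from left to right, is a 1,3-dipolar cycloaddition of an azomethine ylide to an alkyne.

Taking the ylide `[CH2-:3]/[N+:9](C)=[CH:2]/c1ccc(F)cc1` atom by atom: N9 is the centre of the chain, drawn with a formal plus charge, and it carries a methyl group that has no bond change of its own. On one side of N9 is C3, a methylene end with two hydrogens and the formal minus charge. On the other side is C2, drawn double-bonded to N9. C2 holds one hydrogen and a phenyl ring with fluorine para to the point of attachment. The two carbon ends of the ylide differ, then: an unsubstituted methylene at C3, an aryl-bearing carbon at C2.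

The other molecule, `[CH:4]#[C:6]Br`, is bromoacetylene: C4 and C6 joined by a triple bond, bromine on C6, hydrogen on C4. Its two ends differ as well.

Which end goes to which? The product `C[N:9]1[CH2:3][C:6](Br)=[CH:4][C@@H:2]1c1ccc(F)cc1` settles that. Reading its labels, C3 is bonded to C6 and C2 is bonded to C4. The methylene end meets the bromine-bearing carbon, and the aryl-bearing carbon meets the hydrogen-bearing one. Two bonds form, C2-C4 and C3-C6, both between carbons. At the saddle point the reacting atoms C2, C4, C6, C3 and N9 form a ring of five atoms.

Now the bonds already present. C2-N9 drops to a single bond. C4-C6 goes from the triple bond of the reactant to a double bond, the one double bond of the product. No atom leaves: everything in both reactants ends up in the product, and the two formal charges of the ylide are gone from the drawing.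

Going round the product's ring of five atoms: N9, C3, C6, C4, C2. The methyl group stays on N9, bromine on C6, hydrogen on C4, and the fluorine-bearing phenyl ring on C2. C3 sits as a methylene between N9 and C6. C2 is now a stereocentre, drawn with one configuration.

Energies are electronic, at B3LYP-D3(BJ)/def2-SVP in the gas phase, counted from the complex of the two partners; how far a bond has come means the share made of its change in Wiberg bond order between the path's two ends. 2.4 kcal/mol is the barrier, -79.4 kcal/mol the reaction energy. The saddle point has C2-C4 at 2.64 Å (bond order 0.13) and C3-C6 at 2.56 Å (bond order 0.16). The 126 steps of its class, computed alike, have a median of 21% for how far the two forming bonds have come at the saddle point, and eight of ten lie between 15% and 23%; here it is 14% on the mean: this step lies at the lower edge of that span, within a point of its end. Cut in two at their median reaction energy, -67.5 kcal/mol, these steps part so: the more downhill half has its saddle points at a median of 19%, the other half at 22%: in this class the bonds have come less far at the saddle points of the more downhill steps; this step is of the more downhill half. Beside two other classes computed alike, from the most downhill on, each with its median reaction energy and the median of how far the bonds have come at its saddle points: this step's own class, 126 steps: -67.5 kcal/mol, 21%; 157 steps of the kind a Diels-Alder reaction of a 2-pyrone with an alkyne: -31.9 kcal/mol, 33%; 182 steps of the kind a loss of carbon monoxide from a pyrrole-2,3-dione to an imidoylketene: +37.8 kcal/mol, 74%. A next step of this step's class has 6 points to allow for around the class's median: eight of ten or more of its steps keep within that; less far the more downhill that next step is. At the more reliable ωB97M-V/def2-TZVP the median reaction energy for the loss of carbon monoxide from a pyrrole-2,3-dione to an imidoylketene would be about +29 kcal/mol in place of +37.8 kcal/mol.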